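A: Read the drawing of the formyl member first: `O=C[C:6](=[CH2:3])[CH2:1][S:2][C:8]#[N:5]`. C6 carries the formyl group and is bonded to both C1 and C3. C3 is the methylene end of the double bond to C6. C1 holds S2, and S2 links C1 to the cyano carbon C8, with N5 at the end of the chain.

B: And the methoxycarbonyl member?

A: `COC(=O)[C:6](=[CH2:3])[CH2:1][S:2][C:8]#[N:5]` has the same chain, with the methoxycarbonyl group on C6 where the formyl group stood. That is the one change.

B: Which bonds are at stake?

A: The reaction as drawn is `O=C[C:6](=[CH2:3])[CH2:1][S:2][C:8]#[N:5]>>O=C[C:6]([CH2:3][N:5]=[C:8]=[S:2])=[CH2:1]`. N5-C3 forms and S2-C1 breaks, while C6-C3 drops to a single bond and C1-C6 rises to a double bond. C8-S2 rises to a double bond as well, and N5-C8 drops from a triple to a double bond. At the transition state the reacting atoms form a ring of six atoms. The varied group sits on C6, next to C1 and next to C3, the two carbons whose partners change.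

B: Two questions, then. How far apart do the two barriers stand, and what happens to N5-C3 and to S2-C1 at the transition state?

A: Energies come first. What follows is electronic energy at ωB97M-V/def2-TZVP on geometries from B3LYP-D3(BJ)/def2-SVP in the gas phase wherever nothing else is named, with each barrier counted from the reactant at its lowest located minimum. The calculation gives a barrier for the formyl member of 27.9 kcal/mol in electronic energy above the reactant at its lowest located minimum at ωB97M-V/def2-TZVP//B3LYP-D3(BJ)/def2-SVP in the gas phase. The other member shows a barrier for the methoxycarbonyl member of 26.9 kcal/mol in electronic energy above the reactant at its lowest located minimum at ωB97M-V/def2-TZVP//B3LYP-D3(BJ)/def2-SVP in the gas phase. Side by side, the barrier in electronic energy above the reactant at its lowest located minimum at ωB97M-V/def2-TZVP//B3LYP-D3(BJ)/def2-SVP in the gas phase of the methoxycarbonyl member lies 1.1 kcal/mol below that of the formyl member.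

B: Now the transition states. C3 is the carbon that takes up N5, so begin there. How long is N5-C3 in each?

A: In the optimised structures, N5-C3 at the transition state of the methoxycarbonyl member, 2.09 Å, is longer than that bond at the transition state of the formyl member, 2.05 Å.

B: And the breaking bond, S2-C1? How far has each bond come?

A: Bond orders are Wiberg bond orders in the IAO basis, at B3LYP-D3(BJ)/def2-SVP. On that footing, the two members are about the same in the S2-C1 distance, the mean share of their change in bond order that the two forming and breaking bonds have made and the synchronicity, all at the transition state.

B: Within each member, which of the two bonds has come further?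

A: At the transition state of the formyl member, S2-C1 is further along than N5-C3, and S2-C1 is further along than N5-C3 at the transition state of the methoxycarbonyl member.

B: Where along the path does the saddle point stand?

A: In the calculation, the transition state is central in both members.

B: And where does the step end?

A: The two products give this comparison: the reaction energy in electronic energy between the reactant and the product, each at its lowest located minimum at ωB97M-V/def2-TZVP//B3LYP-D3(BJ)/def2-SVP in the gas phase for the formyl member, -1.9 kcal/mol, is higher than that for the methoxycarbonyl member, -3.0 kcal/mol.

B: What about the barriers from the geometry calculation itself?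

A: There, the barrier in electronic energy above the reactant at its lowest located minimum at B3LYP-D3(BJ)/def2-SVP in the gas phase for the formyl member, 20.1 kcal/mol, is higher than that for the methoxycarbonyl member, 19.0 kcal/mol.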